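`c1[c:9](cc(-c2[nH]c3ccc(cc3n2)/C(=N/[H])N)c(O)c1-c1cc(F)cc(c1)F)[CH:5]CC(O)=O.[CH2:1]=[CH:2]C(OC)=O`

The forecaster reasoned on first sight that the radical at C5 should be strongly stabilized by delocalization into the aromatic ring. Look at the drawing yourself: `c1[c:9](cc(-c2[nH]c3ccc(cc3n2)/C(=N/[H])N)c(O)c1-c1cc(F)cc(c1)F)[CH:5]CC(O)=O.[CH2:1]=[CH:2]C(OC)=O>>[CH2:1]([CH:2]C(OC)=O)[C@H:5]([c:9]1cc(c(O)c(c1)-c1nc2cc(ccc2[nH]1)/C(=N/[H])N)-c1cc(F)cc(c1)F)CC(O)=O`. In kind, the step is an attack of a carbon radical on an alkene bearing an acceptor group. Which bonds change? In the product C5 and C1 are joined, so C5-C1 is the one bond that forms, and C2 now carries the unpaired electron.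

So what should the barrier be? The forecaster argued that the stabilization at C5 would be lost on addition. It reasoned that this electron-rich radical should suit the electron-poor alkene, and that polar charge transfer should lower the barrier somewhat. The carboxymethyl substituent on C5 was thought to raise the barrier slightly. The forecaster assumed that the partners would have to give up their contacts to reach the right geometry. Converting to free energy should add to the figure, since the transition state would be tighter and soft modes would be lost. And the forming bond? The forecaster reasoned that stabilized carbon radicals adding to acrylates should show a typical distance at the saddle point, and that this radical should stay in that range.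

Now for the calculation. The structures and energies come from OrbMol v2, a neural network potential. Gas-phase free energy (298 K, 1 atm, low modes treated after Grimme) is meant, measured from the complex of both partners. How high is the climb? The calculation arrives at a barrier that comes to 18.0 kcal/mol. The blind forecast of 13.0 kcal/mol for the barrier turned out 5.0 kcal/mol too low. What about the two sides of the step? Next comes a reaction energy of -6.0 kcal/mol from start to end of the path. Just one starting conformer and arrangement of the partners was followed.

Now to the lengths of the changing bonds. On the drawing C1-C2 falls to a single bond. For this bond the computation returns C1-C2 of length 1.32 Å at the path's reactant end, a C1-C2 distance of 1.37 Å in the transition state and a C1-C2 distance of 1.48 Å in the path's last minimum. Look next at C9-C5, which joins the ring to the radical carbon. Here the optimised structures have a C9-C5 separation of 1.41 Å at the reactant end of the path, a C9-C5 distance of 1.45 Å at the saddle point and a C9-C5 distance of 1.52 Å in the path's last minimum. Which bond remains? C5-C1, the one that forms. The computed geometries give C5-C1 measuring 1.56 Å in the path's last minimum and a C5-C1 distance of 2.20 Å at the saddle. The guess of 2.28 Å for C5-C1 proved 0.08 Å too long. The potential imitates ωB97M-V/def2-TZVPD. Not drawn is a hydrogen bond at the start and at the saddle point, from a hydrogen on nitrogen of the substrate to a carbonyl oxygen of the methyl acrylate.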